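Reacting atoms and what sits on them in `COC(=O)[N-:8][N+:1](C)=[CH2:4].CC(=O)[C:3](C)=[CH2:5]>>COC(=O)[N:8]1[N:1](C)[CH2:4][C@:3](C)(C(C)=O)[CH2:5]1`, as drawn: N8 carries the negative charge and a methoxycarbonyl group, N1 carries the positive charge and a methyl group, and C4, doubly bonded to N1, is a methylene end. On the other molecule, C3 holds a methyl group and an acetyl group, and its double bond runs to C5, a second methylene end. As drawn, from left to right, this step is a 1,3-dipolar cycloaddition of an azomethine imine to an alkene. The azomethine imine unit is N8, N1 and C4, with N1 as its middle atom; the alkene is C3 and C5. Two bonds form: C4-C3 joins the methylene end on N1 to the substituted alkene carbon, and N8-C5 joins the nitrogen bearing the methoxycarbonyl group to the terminal alkene carbon. C4-N1 drops to a single bond, and C3-C5 drops to a single bond. The product holds a new five-membered ring running N8, N1, C4, C3, C5. C3 is now a stereocentre with four carbons on it, and neither nitrogen carries a formal charge. Barriers from the separated molecules, in electronic energy, in the gas phase, on geometries optimised at B3LYP-D3(BJ)/def2-SVP. The path computed for this step runs through the exo saddle point. This step's barrier reads 14.4 kcal/mol at B3LYP/def2-SVP and 2.5 kcal/mol at B3LYP-D3(BJ)/def2-SVP, a move by -11.9 kcal/mol. The class's own record, 97 steps computed alike: a median move of -9.5 kcal/mol, eight of ten from -10.3 kcal/mol to -8.2 kcal/mol: this step lies under the lower end of that span. What carries over to a next step computed alike is the barrier at B3LYP/def2-SVP plus the class's median, with an allowance of 1.3 kcal/mol, as an estimate of the barrier at B3LYP-D3(BJ)/def2-SVP: in the class itself that held for eight of ten or more of the steps. Two distances for this step: 11.9 kcal/mol between its barriers at B3LYP/def2-SVP and at B3LYP-D3(BJ)/def2-SVP as they stand, 2.4 kcal/mol once the median is added (4.9 kcal/mol): the latter is outside the allowance. The 97 steps counted do not include this step.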